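The question: for the step `C[N+:2](C)([CH2:9][CH3:6])[CH-:5][c:7]1ccccc1F>>[CH2:6]=[CH2:9].C[N:2](C)[CH2:5][c:7]1ccccc1F`, how high is the barrier and what does the transition state look like?

Before any calculation, the forecaster could see the structures, the bonds that change, the level and the medium, and it could see no number. On the left, N2 carries the positive formal charge and bears two methyl groups, the ethyl group through C9, and C5. C5 carries the negative formal charge and is bonded to C7 of a fluorophenyl ring. H6 stands on C6, the terminal carbon of the ethyl group. The right side holds the alkene `[CH2:6]=[CH2:9]` and the tertiary amine `C[N:2](C)[CH2:5][c:7]1ccccc1F`. Comparing the two sides, H6-C5 forms, H6-C6 breaks, C9-N2 breaks and C6-C9 rises to a double bond, in the same step.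

The step drawn here, read from left to right, is an alpha',beta elimination of a free ammonium ylide over five centres, the ylide carbon taking the beta hydrogen, giving an alkene and a tertiary amine.

The forecaster reasoned that a charge-separated reactant should lie high in energy and that neutral products should lie far below it. It argued that this should hold the barrier down. It expected a bent approach of C5 to H6 to work against that. It reasoned that the fluorophenyl ring should spread the lone pair on C5 and make C5 a weaker base than an alkyl ylide carbon. The forecaster judged that these effects should balance at a single value for the barrier.

For the geometry, the forecaster reasoned that the transfer of H6 should run slightly ahead of the departure of N2, since C5 should be a strong base and C9-N2 should need the developing double bond to assist its cleavage. It expected H6-C6 to be clearly stretched and C9-N2 to be appreciably stretched but still unsevered. It concluded that bond making and bond breaking should be about equally advanced. It assumed that the pull of the downhill energy toward the reactant should be slight, which would leave the transition state central.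

Now the calculation, starting with the energy of the step and the climb to its saddle point. What follows is electronic energy at ωB97M-V/def2-TZVP on geometries from B3LYP-D3(BJ)/def2-SVP in the gas phase wherever nothing else is named, with each barrier counted from the reactant at its lowest located minimum. Between the two sides of the step stands a reaction energy of -28.4 kcal/mol in electronic energy between the separate, relaxed molecules of the two sides at ωB97M-V/def2-TZVP//B3LYP-D3(BJ)/def2-SVP in the gas phase. Next comes the climb itself. Keeping the structures of the saddle point and of the minima on both sides as B3LYP-D3(BJ)/def2-SVP gave them, the barrier in electronic energy above the reactant at its lowest located minimum in the gas phase is 10.2 kcal/mol at B3LYP-D3(BJ)/def2-SVP, 11.1 kcal/mol at B3LYP/6-31G(d), 17.9 kcal/mol at M06-2X/6-311+G(d,p), 16.3 kcal/mol at ωB97X-D/def2-SVP and 18.4 kcal/mol at ωB97M-V/def2-TZVP. The blind forecast of 24.0 kcal/mol for the barrier in electronic energy above the reactant at its lowest located minimum at ωB97M-V/def2-TZVP//B3LYP-D3(BJ)/def2-SVP in the gas phase came out 5.6 kcal/mol too high.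

The geometry comes next, bond by bond. The saddle point has a single imaginary frequency of 359i cm-1, and H6-C5 makes up 75% of the stretching of the three forming and breaking bonds in the imaginary mode. The carbon-hydrogen bond that is given up has H6-C6 at 1.10 Å at the reactant end of the path and H6-C6 at 1.22 Å at the transition state. The forecast of 1.32 Å for H6-C6 came out 0.10 Å too long, which counts as a hit. On the nitrogen side, the path has C9-N2 at 1.54 Å at the reactant end of the path and C9-N2 at 2.24 Å at the transition state. The forecast of 2.05 Å for C9-N2 came out 0.19 Å too short. The bond that H6 makes to the ylide carbon has H6-C5 at 1.68 Å and H6-C5 at 1.10 Å at the product end of the path.

What remains is the look of the transition state. By bond order is meant the Wiberg bond order in the IAO basis, by charge the IAO charge, at B3LYP-D3(BJ)/def2-SVP. The saddle point carries an H6-C5 bond order of 0.24 at the transition state, an H6-C6 bond order of 0.68 and a C9-N2 bond order of 0.32. The carbon skeleton adds a C6-C9 bond order of 1.29 and a C5-C7 bond order of 1.14. Along the path the bonds change in one stage. On the sequence, along the path H6-C6 and H6-C5 change together, and along the path C9-N2 changes before H6-C6. H6-C5 has made 26% of its change in bond order at the transition state, and H6-C6 has made 29% of its change in bond order. C9-N2 has made 65% of its change in bond order, and the three forming and breaking bonds have made 40% of their change in bond order on average. The guess that the transfer of H6 would run slightly ahead of the departure of N2 does not hold: the cleavage of C9-N2 leads. Where the forecaster expected bond making and bond breaking to be about equally advanced, breaking is on average ahead. The blind forecast that the transition state would be central does not hold: the transition state is early.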